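`CC(C)(C)[C:5]1=[C:7](F)[C:8](=[O:9])[C:3](=[O:1])[O:4]1`

A tert-butyl group sits on C5 and a fluorine on C7, the two ends of the ring double bond, in the step `CC(C)(C)[C:5]1=[C:7](F)[C:8](=[O:9])[C:3](=[O:1])[O:4]1>>CC(C)(C)[C:5]([C:7](F)=[C:8]=[O:9])=[O:4].[C-:3]#[O+:1]`. The ring of the reactant has five atoms, one of them an oxygen. Beside the fluorine-bearing carbon stands the ketone carbon C8, and beside that the carbonyl carbon C3, which is tied to the ring oxygen O4. The step drawn here, read from left to right, is a loss of carbon monoxide from a furan-2,3-dione to an alpha-oxoketene. Reading the two sides against each other, O4-C3 breaks and C3-C8 breaks, and C3 leaves with O1. C7-C5 drops to a single bond. C8-C7 rises to a double bond, and so does O4-C5, while C3-O1 rises to a triple bond.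

How high is the pass for all of this? From what point is it counted, and how far does the number move when the method or the surroundings change?

For what follows, the level is ωB97M-V/def2-TZVP//B3LYP-D3(BJ)/def2-SVP in the gas phase and the energies are given in electronic energy, unless something else is named; a barrier is counted from the reactant at its lowest located minimum. For this ring the calculation finds a barrier in electronic energy above the reactant at its lowest located minimum at ωB97M-V/def2-TZVP//B3LYP-D3(BJ)/def2-SVP in the gas phase that comes to 32.5 kcal/mol. The path itself has a minimum at its reactant end, and that is a second place to start. Counted that way, the same saddle point has a barrier in electronic energy above the minimum at the reactant end of the path at ωB97M-V/def2-TZVP//B3LYP-D3(BJ)/def2-SVP in the gas phase that comes to 31.2 kcal/mol.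

Now the method. Keeping the structures of the saddle point and of the minima on both sides as B3LYP-D3(BJ)/def2-SVP gave them, the barrier in electronic energy above the reactant at its lowest located minimum in the gas phase is 32.9 kcal/mol at B3LYP-D3(BJ)/def2-SVP, 29.8 kcal/mol at B3LYP-D3(BJ)/def2-TZVP, 32.2 kcal/mol at M06-2X/6-311+G(d,p), 39.0 kcal/mol at PBE0-D3(BJ)/def2-TZVP and 32.5 kcal/mol at ωB97M-V/def2-TZVP. Each of these can also be held against the level that produced the structures. Set against B3LYP-D3(BJ)/def2-SVP, B3LYP-D3(BJ)/def2-TZVP//B3LYP-D3(BJ)/def2-SVP lowers the barrier, counted from the reactant at its lowest located minimum, by 3.1 kcal/mol, both in electronic energy in the gas phase. Set against B3LYP-D3(BJ)/def2-SVP, M06-2X/6-311+G(d,p)//B3LYP-D3(BJ)/def2-SVP moves the barrier, counted from the reactant at its lowest located minimum, by 0.8 kcal/mol, which counts as about the same, both in electronic energy in the gas phase. Set against B3LYP-D3(BJ)/def2-SVP, PBE0-D3(BJ)/def2-TZVP//B3LYP-D3(BJ)/def2-SVP raises the barrier, counted from the reactant at its lowest located minimum, by 6.1 kcal/mol, both in electronic energy in the gas phase.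

What happens once a solvent is put around the molecule? Going from the gas phase to a conductor-like polarizable continuum model of toluene at B3LYP-D3(BJ)/def2-SVP, in electronic energy, raises the barrier, counted from the reactant at its lowest located minimum, by 2.0 kcal/mol, and going from the gas phase to the SMD (solvation model based on density) continuum model of toluene at B3LYP-D3(BJ)/def2-SVP, in electronic energy, raises the barrier, counted from the reactant at its lowest located minimum, by 3.3 kcal/mol. Going from the gas phase to a conductor-like polarizable continuum model of acetonitrile at B3LYP-D3(BJ)/def2-SVP, in electronic energy, raises the barrier, counted from the reactant at its lowest located minimum, by 3.7 kcal/mol, and going from the gas phase to the SMD (solvation model based on density) continuum model of acetonitrile at B3LYP-D3(BJ)/def2-SVP, in electronic energy, raises the barrier, counted from the reactant at its lowest located minimum, by 5.3 kcal/mol.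

Where does the step end up in energy? The step has a reaction energy in electronic energy between the minima at the two ends of the path at ωB97M-V/def2-TZVP//B3LYP-D3(BJ)/def2-SVP in the gas phase that comes to 18.8 kcal/mol. It also has a reaction energy in electronic energy between the minima at the two ends of the path at B3LYP-D3(BJ)/def2-SVP in the gas phase that comes to 24.3 kcal/mol.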